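In the reaction `[CH2:5]=[N+:2]=[N-:4].c1cncc(C[C:6]#[CH:8])c1>>c1cncc(C[C:6]2=[CH:8][N:4]=[N:2][CH2:5]2)c1`, C5 carries two hydrogens and is bonded to N2, which has a formal positive charge and stands between C5 and N4. N4, at the end of the chain, has a formal negative charge. On the other partner, C8 bears one hydrogen, while C6 bears a methylene group that links the triple bond to a pyridine ring. The two alkyne carbons therefore differ in their substituents, and the drawing fixes how they pair up: C5 goes to the substituted carbon C6, and N4 goes to the terminal carbon C8. The step drawn here, read from left to right, is a 1,3-dipolar cycloaddition of a diazo compound to an alkyne. Two bonds form, C5-C6 and N4-C8. C5-N2 drops to a single bond, and C6-C8, triple in the alkyne, is a double bond in the product. In the transition state the reacting atoms form a ring of five atoms.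

What number belongs to the saddle point between these two ends? From which starting point is that number counted, and what becomes of it when the method changes on the same geometries?

The height needs a convention: unless something else is named, an energy here is an electronic energy at ωB97M-V/def2-TZVP on geometries from B3LYP-D3(BJ)/def2-SVP in the gas phase and a barrier is counted from the separated molecules. On that convention the calculation gives a barrier of 15.9 kcal/mol at ωB97M-V/def2-TZVP//B3LYP-D3(BJ)/def2-SVP in the gas phase, in electronic energy, above the separated molecules. The minimum at the reactant end of the path is a starting point of its own, and the same saddle point carries a barrier of 20.8 kcal/mol at ωB97M-V/def2-TZVP//B3LYP-D3(BJ)/def2-SVP in the gas phase, in electronic energy, above the complex of the two partners. How far apart do the two zeros lie? Counted from the complex of the two partners the barrier in electronic energy at B3LYP-D3(BJ)/def2-SVP in the gas phase is 6.1 kcal/mol higher than counted from the separated molecules. One caution: in a basis of this size each partner borrows the other's basis functions once the two are close, which lowers the complex and the transition state by a few kcal/mol against the separated molecules (basis-set superposition).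

The second question keeps the structures fixed and changes only the method. One set of structures, the saddle point and the minima on both sides as optimised at B3LYP-D3(BJ)/def2-SVP, gives a barrier in electronic energy above the separated molecules in the gas phase of 12.4 kcal/mol at B3LYP-D3(BJ)/def2-SVP, 13.6 kcal/mol at M06-2X/6-31G(d), 17.3 kcal/mol at M06-2X/def2-TZVP, 16.1 kcal/mol at ωB97X-D/6-311+G(d,p) and 15.9 kcal/mol at ωB97M-V/def2-TZVP. Each of these can also be read as a shift from the level of the geometries. To begin with, set against B3LYP-D3(BJ)/def2-SVP, M06-2X/6-31G(d)//B3LYP-D3(BJ)/def2-SVP raises the barrier, counted from the separated molecules, by 1.2 kcal/mol; both barriers are in electronic energy in the gas phase. Next, set against B3LYP-D3(BJ)/def2-SVP, M06-2X/def2-TZVP//B3LYP-D3(BJ)/def2-SVP raises the barrier, counted from the separated molecules, by 4.9 kcal/mol; both barriers are in electronic energy in the gas phase. Finally, set against B3LYP-D3(BJ)/def2-SVP, ωB97X-D/6-311+G(d,p)//B3LYP-D3(BJ)/def2-SVP raises the barrier, counted from the separated molecules, by 3.7 kcal/mol; both barriers are in electronic energy in the gas phase.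

Where does the step lead? It ends in `[CH:8]1=[C:6](Cc2cccnc2)[CH2:5][N:2]=[N:4]1`, with the pyridine ring still attached through its methylene link at C6. The path has a -49.6 kcal/mol reaction energy at B3LYP-D3(BJ)/def2-SVP in the gas phase, in electronic energy, between the minima at the two ends of the path. The calculation also gives a -52.6 kcal/mol reaction energy at ωB97M-V/def2-TZVP//B3LYP-D3(BJ)/def2-SVP in the gas phase, in electronic energy, between the minima at the two ends of the path.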